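A: Start with the drawn reactant, `CC(C)(C)/[CH:6]=[CH:8]/[CH2:5][O:1][C:3](=[NH:2])C(Cl)(Cl)Cl`. A tert-butyl group sits on C6, C6 has a double bond to C8, and C8 is joined to the methylene carbon C5. C5 carries O1, and O1 is bonded to C3. C3 holds a trichloromethyl group and a double bond to N2.

B: And the product, `C=C[C@H](NC(=O)C(Cl)(Cl)Cl)C(C)(C)C`?

A: There N2 is bonded to C6, the carbon with the tert-butyl group, and C3 has its double bond to O1. N2-C6 forms and O1-C5 breaks in the same step. C5-C8 rises to a double bond, and C8-C6 drops to a single bond. C3-O1 rises to a double bond, and N2-C3 drops to a single bond.

B: Where was the geometry found?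

A: The saddle point and the minima on both sides were optimised at B3LYP-D3(BJ)/def2-SVP. At the saddle point the reacting atoms form a ring of six atoms, a chair. Every other level is a single point on those geometries.

B: Then what is open? How high is the barrier at the geometry's own level, what does each other level give for this one saddle point, and how much does each number differ from the first?

A: Take them in turn. The level is B3LYP-D3(BJ)/def2-SVP in the gas phase and the energies are given in electronic energy, unless something else is named; a barrier is counted from the reactant at its lowest located minimum. On that footing the step has a barrier of 28.3 kcal/mol in electronic energy above the reactant at its lowest located minimum at B3LYP-D3(BJ)/def2-SVP in the gas phase.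

B: And B3LYP/def2-SVP?

A: That single point gives a barrier of 32.4 kcal/mol in electronic energy above the reactant at its lowest located minimum at B3LYP/def2-SVP//B3LYP-D3(BJ)/def2-SVP in the gas phase.

B: And the next single point?

A: Here the step has a barrier of 26.2 kcal/mol in electronic energy above the reactant at its lowest located minimum at B3LYP-D3(BJ)/6-31G(d)//B3LYP-D3(BJ)/def2-SVP in the gas phase.

B: And M06-2X/6-31G(d)?

A: That single point comes to a barrier of 35.4 kcal/mol in electronic energy above the reactant at its lowest located minimum at M06-2X/6-31G(d)//B3LYP-D3(BJ)/def2-SVP in the gas phase.

B: What about the reaction energies, in the same order?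

A: The calculation starts with a -19.1 kcal/mol reaction energy in electronic energy between the separate, relaxed molecules of the two sides at B3LYP-D3(BJ)/def2-SVP in the gas phase. Next stands a -16.7 kcal/mol reaction energy in electronic energy between the separate, relaxed molecules of the two sides at B3LYP/def2-SVP//B3LYP-D3(BJ)/def2-SVP in the gas phase. Then comes a -18.0 kcal/mol reaction energy in electronic energy between the separate, relaxed molecules of the two sides at B3LYP-D3(BJ)/6-31G(d)//B3LYP-D3(BJ)/def2-SVP in the gas phase. The series closes with a -16.8 kcal/mol reaction energy in electronic energy between the separate, relaxed molecules of the two sides at M06-2X/6-31G(d)//B3LYP-D3(BJ)/def2-SVP in the gas phase.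

B: Back to the barrier. What separates each level from the geometry's own?

A: Begin with the dispersion term: at B3LYP-D3(BJ)/def2-SVP, in electronic energy, the D3(BJ) dispersion term lowers the barrier, counted from the reactant at its lowest located minimum, by 4.1 kcal/mol.

B: And the change of basis set?

A: Here, going from B3LYP-D3(BJ)/def2-SVP to B3LYP-D3(BJ)/6-31G(d)//B3LYP-D3(BJ)/def2-SVP, in electronic energy in the gas phase, lowers the barrier, counted from the reactant at its lowest located minimum, by 2.1 kcal/mol.

B: That leaves the last level.

A: For that one, going from B3LYP-D3(BJ)/def2-SVP to M06-2X/6-31G(d)//B3LYP-D3(BJ)/def2-SVP, in electronic energy in the gas phase, raises the barrier, counted from the reactant at its lowest located minimum, by 7.0 kcal/mol.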